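The 4-pyridyl member is drawn as `O=[C:2]1[CH2:6][CH:9]=[C:3](c2ccncc2)[CH2:1][O:8]1>>O=[C:2]=[O:8].c1cc([C:3]([CH:9]=[CH2:6])=[CH2:1])ccn1`, and the trifluoromethyl member as `O=[C:2]1[CH2:6][CH:9]=[C:3](C(F)(F)F)[CH2:1][O:8]1>>O=[C:2]=[O:8].FC(F)(F)[C:3]([CH:9]=[CH2:6])=[CH2:1]`.

The pair shown is made of two reactions of a single class: from left to right as drawn, a retro-hetero-Diels-Alder loss of carbon dioxide from a 3,6-dihydro-2-pyranone to a diene each time.

The ring on the left-hand side is the same in both reactions: six atoms, in the order O8, C2, C6, C9, C3, C1 and back to O8, with a carbonyl oxygen on C2 and a double bond C9-C3. That single molecule is all that stands on the left. On the right-hand side stand two molecules: carbon dioxide, made up of C2, O8 and the carbonyl oxygen, and an open-chain diene with the carbon chain C6, C9, C3, C1 and methylene ends at C6 and C1. Two ring bonds break, C6-C2 and C1-O8. C6-C9, C3-C1 and O8-C2 each rise to a double bond, and C9-C3 drops to a single bond. The one group that differs stands on C3: a 4-pyridyl group in the 4-pyridyl member, a trifluoromethyl group in the trifluoromethyl member. C3 is itself an atom whose bonds change, so the group sits directly on such an atom on both sides: on a ring carbon on the left, on an inner carbon of the diene on the right. The carbon dioxide carries no part of it.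

Reactants and products keep their gas-phase structures, and the solvent model is applied to these in a single-point calculation; only the medium changes; the reaction energies stay electronic and at B3LYP-D3(BJ)/def2-SVP; for both members the reaction energy is taken between the separate, relaxed molecules of the two sides, right-hand side less left-hand side; two reaction energies within 1.0 kcal/mol of each other are too close to call; otherwise the more negative one is named as the lower.

Taken in the gas phase, the reaction energy is 3.1 kcal/mol in the 4-pyridyl member's case and 2.7 kcal/mol in the trifluoromethyl member's; with a difference of 0.4 kcal/mol no lower member is named.

The 4-pyridyl member has a reaction energy of 7.5 kcal/mol in a conductor-like polarizable continuum model of acetonitrile, the trifluoromethyl member one of 6.2 kcal/mol; the difference comes to 1.3 kcal/mol, and the lower value belongs to the trifluoromethyl member.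

On paper, the trifluoromethyl member's reaction forwards and the 4-pyridyl member's backwards add up to an exchange, whose energy is the trifluoromethyl member's reaction energy less the 4-pyridyl member's.

From the gas phase to the conductor-like model of acetonitrile, +4.4 kcal/mol is the shift of the 4-pyridyl member's reaction energy and +3.5 kcal/mol that of the trifluoromethyl member's; the difference reads -0.4 kcal/mol in the gas phase and -1.3 kcal/mol in the conductor-like model of acetonitrile and so changes by 0.9 kcal/mol.

From 247 reactions of this class 300 pairs were formed and counted: one reaction energy shifts by 3.2 kcal/mol and a pair's difference by 0.5 kcal/mol (median sizes); in eight pairs out of ten the difference changes by 1.0 kcal/mol at most; for the 215 pairs that can be ranked in the gas phase, the ranking in the conductor-like model of acetonitrile is the same in 198, reversed in 1 and too close to call in 16; this pair was itself counted.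

Looking ahead to the next pair of this class, no correction is applied: the difference in the gas phase is taken over in the conductor-like model of acetonitrile, and eight times out of ten that misses by 1.0 kcal/mol or less; the lower member stays the lower in 198 of 215 pairs that can be ranked; single reaction energies are shifted at least twice as much, 3.2 kcal/mol against 0.5 kcal/mol in the median; whether the continuum model is right in itself, these counts do not say.

Held against that rule, this pair's difference changes by 0.9 kcal/mol, within the rule's 1.0 kcal/mol; no ranking can be given in the gas phase; in the conductor-like model of acetonitrile the trifluoromethyl member is the lower.

How often such an estimate holds was counted on some computed cases of the class; for further cases it may hold less often.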